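First thing on seeing `c1ccc([C:4]#[N+:5][S-:7])cc1.C/[CH:9]=[CH:8]\c1ccoc1>>C[C@H:9]1[S:7][N:5]=[C:4](c2ccccc2)[C@H:8]1c1ccoc1`: the forecaster pictured a linear dipole adding across a carbon-carbon double bond with its carbon end and its sulfur end. The step drawn here, read from left to right, is a 1,3-dipolar cycloaddition of a nitrile sulfide to an alkene. Partner A is `[S-:7][N+:5]#[C:4]c1ccccc1`, which bears C4, N5 and S7, and partner B is `C/[CH:9]=[CH:8]\c1ccoc1`, which bears C8 and C9. Reading the drawing: N5 stands between C4 and S7, with a formal plus on N5 and a formal minus on S7. C4 bears the phenyl group. C8 bears the furyl group and C9 the methyl group. C4-C8 and S7-C9 are the two bonds that form. C4-N5 goes from the triple bond on the left to the double bond on the right, and C8-C9 drops to a single bond. The product holds a five-membered ring.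

Now the reasoning from the structures alone. The forecaster judged the dipole very reactive, with a low cost of distortion. It thought the phenyl group on C4 would dampen that reactivity slightly through conjugation with the dipole. The forecaster inferred the height of the barrier from those two points. On the lengths, the forecaster reasoned that sulfur was a large and diffuse end, so S7-C9 would stay long at the saddle point even with the bond on its way. The forecaster expected a considerably shorter contact at C4-C8, between two small first-row carbons. The forecaster argued that a reactive dipole and a strongly exothermic reaction would bring the transition state before much bond formation, and it concluded that the saddle point would be early.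

Now the calculation, geometry ahead of energy. The path runs in one stage, and the saddle point has a single imaginary frequency of 399i cm-1. Start with the carbon-carbon contact: the optimised structure has a C4-C8 distance of 2.21 Å at the transition state. The forecast of 2.25 Å for C4-C8 is 0.04 Å longer than the calculated value and counts as a hit. Over at the sulfur end the same structure has an S7-C9 distance of 2.59 Å. The forecast of 2.70 Å for S7-C9 is 0.11 Å longer than the calculated value and counts as a hit. In the finished ring these become a C4-C8 distance of 1.53 Å at the product end of the path and an S7-C9 distance of 1.86 Å.

Next, bond orders and charges: by bond order is meant the Wiberg bond order in the IAO basis, by charge the IAO charge, at B3LYP-D3(BJ)/def2-SVP. The saddle point gives the two new bonds a C4-C8 bond order of 0.31 at the transition state and an S7-C9 bond order of 0.34. C4-C8 has covered 32% of the way to its product bond order, and S7-C9 has covered 35% of the way to its product bond order. S7-C9 and C4-C8 are about equally far along at the transition state. Worth keeping too: of the stretching of the two forming bonds in the imaginary mode, C4-C8 makes up 74%. The two old bonds sit at a C4-N5 bond order of 2.13 at the transition state and a C8-C9 bond order of 1.49. On average the two forming bonds stand at 34% of their change in bond order. The blind forecast that the transition state would be early holds: the saddle point is early.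

Charge next: the sulfur end of the path runs from -0.11 e on S7 at the reactant end of the path to 0.03 e on S7 at the transition state. The partners hold a net charge of 0.02 e on partner A at the transition state and a net charge of -0.02 e on partner B at the transition state. For the frontier orbitals, the gap from the HOMO of partner B to the LUMO of partner A at B3LYP-D3(BJ)/def2-SVP, 4.0 eV, is smaller than the gap from the HOMO of partner A to the LUMO of partner B at B3LYP-D3(BJ)/def2-SVP, 5.2 eV.

Energies now. Unless something else is named, an energy here is an electronic energy at ωB97M-V/def2-TZVP on geometries from B3LYP-D3(BJ)/def2-SVP in the gas phase and a barrier is counted from the complex of the two partners. Distortion comes up here: the electronic distortion energy of partner A at B3LYP-D3(BJ)/def2-SVP in the gas phase, 19.8 kcal/mol, is larger than that of partner B, 8.5 kcal/mol. Set against this comes an electronic interaction energy of -21.9 kcal/mol between the two distorted partners at the transition state at B3LYP-D3(BJ)/def2-SVP in the gas phase. From end to end of the step the calculation gives a reaction energy of -41.8 kcal/mol between the minima at the two ends of the path, in electronic energy at ωB97M-V/def2-TZVP//B3LYP-D3(BJ)/def2-SVP in the gas phase. And the climb itself: one set of structures, the saddle point and the minima on both sides as optimised at B3LYP-D3(BJ)/def2-SVP, gives a barrier in electronic energy above the complex of the two partners in the gas phase of 17.0 kcal/mol at B3LYP-D3(BJ)/def2-SVP, 19.3 kcal/mol at B3LYP/6-31G(d), 17.7 kcal/mol at B3LYP-D3(BJ)/def2-TZVP, 19.6 kcal/mol at ωB97X-D/def2-SVP and 18.3 kcal/mol at ωB97M-V/def2-TZVP. The blind forecast of 13.0 kcal/mol for the barrier in electronic energy above the complex of the two partners at ωB97M-V/def2-TZVP//B3LYP-D3(BJ)/def2-SVP in the gas phase lies 5.3 kcal/mol under the calculated value.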